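`C[N+:5]([B-:9](F)(F)[CH2:8][C:7](c1cccc(C#N)c1)=[CH2:4])=[CH2:1]>>C[N:5]([B:9](F)F)[CH2:1][CH2:4][C:7](c1cccc(C#N)c1)=[CH2:8]`
`C[N+:5]([B-:9](F)(F)[CH2:8][C:7](c1ccccc1Cl)=[CH2:4])=[CH2:1]>>C[N:5]([B:9](F)F)[CH2:1][CH2:4][C:7](c1ccccc1Cl)=[CH2:8]`

The two reactions drawn here belong to one class: read from left to right, each is a transfer of the allyl group from boron to the imine carbon within the adduct of an allylborane with an imine, over a ring of six, giving an aminoborane.

What stays the same in both: everything but the aryl group on C7. Each reactant is a neutral molecule drawn with two formal charges, plus on N5 and minus on B9, and N5 and B9 are bonded to each other. N5 carries a methyl group and a double bond to the methylene carbon C1. B9 carries two fluorines and the methylene carbon C8. C8 is joined to C7, and C7 has a double bond to the methylene end C4. Walking C1, N5, B9, C8, C7, C4 gives a chain of six atoms, and its two ends, C1 and C4, are the atoms that meet. In both reactions C4-C1 forms and C8-B9 breaks. In the same step C7-C4 drops to a single bond, C7-C8 rises to a double bond and N5-C1 drops to a single bond.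

The one change is the aryl group on C7. The 3-cyanophenyl member has a cyano group at ring position three, counted from the ring carbon bonded to C7. The 2-chlorophenyl member has a chlorine at ring position two, on the carbon next to that one. C7 itself gains and loses no neighbour; it stands next to C4, which takes the new bond, and next to C8, which gives up its bond to boron. Each product is an uncharged aminoborane: N5 carries the methyl group, B9 with its two fluorines and the chain through C1 to C4, and C7 carries the aryl group and ends in the methylene carbon C8.

Each structure is the one optimised at B3LYP-D3(BJ)/def2-SVP, whatever the level of its energy; no lower barrier is named where the two lie within 1.0 kcal/mol; every barrier below is an electronic energy in the gas phase; the two barriers have the same kind of zero: the reactant at its lowest located minimum.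

At M06-2X/def2-TZVP the barrier is 8.0 kcal/mol for the 3-cyanophenyl member and 9.6 kcal/mol for the 2-chlorophenyl member; the gap is 1.6 kcal/mol, and the lower barrier is the 3-cyanophenyl member's.

The 3-cyanophenyl member comes to a barrier of 8.9 kcal/mol at ωB97M-V/def2-TZVP, the 2-chlorophenyl member to one of 10.3 kcal/mol; between the two lies a gap of 1.4 kcal/mol, the 3-cyanophenyl member being the lower.

The 3-cyanophenyl member's barrier moves by +0.9 kcal/mol from M06-2X/def2-TZVP to ωB97M-V/def2-TZVP, the 2-chlorophenyl member's by +0.7 kcal/mol; the gap, the 2-chlorophenyl member's barrier less the 3-cyanophenyl member's, goes from +1.6 kcal/mol to +1.4 kcal/mol: a move of 0.2 kcal/mol.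

Taking the counted pairs of the class together, 182 pairs of 134 reactions, a single barrier moves by a median of 0.9 kcal/mol, the gap of a pair by a median of 0.2 kcal/mol, signs left aside; eight of ten gaps stay within 0.4 kcal/mol; of the 130 pairs whose gap is called at M06-2X/def2-TZVP, the order at ωB97M-V/def2-TZVP is the same in 127, the reverse in none and too close to call in 3; this pair is among those counted.

When a further pair of the class is taken up, the estimate of the gap at ωB97M-V/def2-TZVP is the gap at M06-2X/def2-TZVP, to within 0.4 kcal/mol in eight cases of ten; the barriers themselves move at least twice as far: 0.9 kcal/mol in the median against 0.2 kcal/mol; these numbers leave aside how near either level comes to the truth.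

The gap of this pair moves by 0.2 kcal/mol, which lies within the 0.4 kcal/mol that covers eight cases of ten; the 3-cyanophenyl member has the lower barrier at M06-2X/def2-TZVP and at ωB97M-V/def2-TZVP alike: the order holds.

How often such an estimate holds was counted on some computed cases of the class; for further cases it may hold less often.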